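`C[N-:9][N+:5]#[C:7]C(F)(F)F.FC(F)[C:6]#[CH:3]>>C[n:9]1[n:5][c:7](C(F)(F)F)[c:6](C(F)F)[cH:3]1`

`CC[C:7]#[N+:5][N-:9]C.FC(F)[C:6]#[CH:3]>>CC[c:7]1[n:5][n:9](C)[cH:3][c:6]1C(F)F`

Read from left to right, both reactions drawn here are of one class: each is a 1,3-dipolar cycloaddition of a nitrile imine to an alkyne.

Both reactions share one alkyne and one arrangement of reacting atoms. The alkyne is terminal: C3 carries a hydrogen, and C6 carries a difluoromethyl group. The nitrile imine is a chain of three atoms, C7, N5 and N9, drawn with a triple bond C7-N5, a positive charge on N5 and a negative charge on N9, which bears a methyl group. In both reactions two bonds form, C7-C6 and N9-C3, joining the ends of the chain to the two alkyne carbons, and no bond breaks as drawn. The triple bonds C7-N5 and C6-C3 of the reactants end up as ring bonds of the product. The one group that is changed stands on C7: the trifluoromethyl member has a trifluoromethyl group there, the ethyl member an ethyl group. This group sits directly on a reacting atom, at the end of the chain where C7-C6 forms. Each product is a pyrazole, a ring of five atoms, N9, N5, C7, C6 and C3, with no formal charges. A methyl group stands on N9, the difluoromethyl group on C6, a hydrogen on C3, and on C7 the group that names the member.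

For either member a barrier is the height above the separated molecules; the kind of energy and the medium stay the same throughout: electronic energy, in the gas phase; each structure is the one optimised at B3LYP-D3(BJ)/def2-SVP, whatever the level of its energy; a gap is called only where it is larger than 1.0 kcal/mol.

The trifluoromethyl member comes to a barrier of 6.9 kcal/mol at M06-2X/def2-TZVP, the ethyl member to one of 3.5 kcal/mol; between the two lies a gap of 3.4 kcal/mol, the ethyl member being the lower.

At ωB97M-V/def2-TZVP one finds a barrier of 5.7 kcal/mol for the trifluoromethyl member and of 2.3 kcal/mol for the ethyl member; the ethyl member's is the lower by 3.4 kcal/mol.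

The barriers move by -1.2 kcal/mol for the trifluoromethyl member and by -1.2 kcal/mol for the ethyl member between M06-2X/def2-TZVP and ωB97M-V/def2-TZVP: taken as the ethyl member's barrier less the trifluoromethyl member's, the gap is -3.4 kcal/mol before the change and after, the same to the tenth.

Across 209 counted pairs of 212 reactions in this class, a barrier's move has a median size of 1.5 kcal/mol, a gap's move one of 0.2 kcal/mol, and eight of ten gaps move by no more than 0.4 kcal/mol; where the gap is called at M06-2X/def2-TZVP, in 122 pairs, the order holds at ωB97M-V/def2-TZVP in 111, turns in none and is too close to call in 11; this pair is among those counted.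

When a further pair of the class is taken up, the gap at M06-2X/def2-TZVP carries over to ωB97M-V/def2-TZVP as it is, within 0.4 kcal/mol in eight cases of ten; the barriers themselves move at least twice as far: 1.5 kcal/mol in the median against 0.2 kcal/mol; these numbers leave aside how near either level comes to the truth.

This pair's gap moves by 0.0 kcal/mol, within the allowance of 0.4 kcal/mol; and the order stands: the lower barrier is the ethyl member's at M06-2X/def2-TZVP and at ωB97M-V/def2-TZVP.

How often such an estimate holds was counted on some computed cases of the class; for further cases it may hold less often.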